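`C[C:8]#[C:9]C.Fc1ccccc1[S:6][OH:2]`

Study notes on this step, for later. On one partner, C8 and C9 are the two alkyne carbons, and each carries one methyl group and nothing else. On the other partner, S6 carries a benzene ring with a fluorine on the carbon next to the one bound to S6. S6 also carries O2, and O2 carries H2, so the hydroxyl group sits directly on sulfur. The step as drawn: `C[C:8]#[C:9]C.Fc1ccccc1[S:6][OH:2]>>C/[CH:8]=[C:9](\C)[S@@:6](c1ccccc1F)=[O:2]`. The step drawn here, read from left to right, is a syn addition of a sulfenic acid to an alkyne over five centres, giving the vinyl sulfoxide. Reading the two sides against each other, C8-H2 forms, C9-S6 forms and O2-H2 breaks. H2 ends up on C8, S6 ends up on C9, and O2 stays on S6, now drawn with a double bond.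

From these structures the forecaster reasoned that trading a triple bond for a double bond plus two new sigma bonds should release energy. The forecaster thought the fluorinated ring should make S6 more electrophilic and H2 more acidic. It argued that the two methyl groups should favour attack by sulfur on the triple bond. The forecaster judged the barrier from these effects. The forecaster reasoned that the soft sulfur should reach C9 first and that negative character building at C8 would then pull the hydrogen across. It thought O2-H2 should lengthen before C8-H2 gained much strength. The forecaster judged that the exothermic drive should keep the transition state from being late, and it thought the reorganization of the cyclic geometry should hold it back from being early. The forecaster expected the hydrogen shift to finish on the downhill side, and it pictured two stages through a single transition state.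

Conventions for everything below: the level is B3LYP-D3(BJ)/def2-SVP in the gas phase and the energies are given in electronic energy, unless something else is named; a barrier is counted from the complex of the two partners. By bond order is meant the Wiberg bond order in the IAO basis, by charge the IAO charge.

Where does the transition state lie? The transition state lies at 39% of the stretch of the path in which the bonds change. The atoms to watch are H2, between O2 and C8, and S6 at C9: 39% into the stretch of the path in which the bonds change, the electronic energy at B3LYP-D3(BJ)/def2-SVP in the gas phase stands at 20.5 kcal/mol above the complex of the two partners; C8-H2 is 1.37 Å long (bond order 0.42), C9-S6 is 2.46 Å long (0.32), O2-H2 is 1.23 Å long (0.45).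

How high is the climb to that point? The calculation gives a barrier in electronic energy above the complex of the two partners at ωB97M-V/def2-TZVP//B3LYP-D3(BJ)/def2-SVP in the gas phase that comes to 24.5 kcal/mol. Beside it stands a barrier in electronic energy above the complex of the two partners at B3LYP-D3(BJ)/def2-SVP in the gas phase that comes to 20.5 kcal/mol. The blind forecast of 20.0 kcal/mol for the barrier in electronic energy above the complex of the two partners at B3LYP-D3(BJ)/def2-SVP in the gas phase lies 0.5 kcal/mol under the calculated value and counts as a hit.

On the position of the saddle point, the blind forecast that the transition state would be central holds: the three forming and breaking bonds have made 42% of their change in bond order at the transition state, on average: by that measure (under 40% early, over 60% late) it is central; where it lies on the way, in per cent of the stretch, is another measure.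

Do O2-H2 and C8-H2 change one after the other? The blind forecast that O2-H2 would change before C8-H2 along the path does not hold: along the path O2-H2 and C8-H2 change together. At the transition state, O2-H2 and C8-H2 are about equally far along. For the two bonds to H2, O2-H2 is half changed at 40% of the stretch of the path in which the bonds change, and C8-H2 is half changed at 40% of that stretch. C9-S6 is half changed at 44% of that stretch. The forecaster's guess that sulfur would reach C9 first does not hold: C9-S6 runs slightly behind C8-H2. The blind forecast that the path would run in two stages does not hold: the path runs in one stage.

Now look at C9-S6 and O2-H2 once more: 76% into the stretch of the path in which the bonds change, the electronic energy at B3LYP-D3(BJ)/def2-SVP in the gas phase stands at 3.8 kcal/mol above the complex of the two partners; C8-H2 is 1.11 Å long (bond order 0.82), C9-S6 is 2.09 Å long (0.68), O2-H2 is 1.75 Å long (0.09).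

The point at 76% of that stretch is not the path's end: its energy stands 14.9 kcal/mol above the minimum at the product end of the path. The calculation finds a -11.1 kcal/mol reaction energy in electronic energy between the minima at the two ends of the path at B3LYP-D3(BJ)/def2-SVP in the gas phase.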